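`CC(=O)OC[C@:2]1([N+:1](=[O:7])[O-:9])CCCC[CH2:4]1`

C2, a carbon of a six-membered carbocycle, bears the nitro group through N1 and also the acetoxymethyl group; next to it in the ring stands C4, a methylene carbon with H4 as one of its two hydrogens: `CC(=O)OC[C@:2]1([N+:1](=[O:7])[O-:9])CCCC[CH2:4]1>>CC(=O)OC[C:2]1=[CH:4]CCCC1.[N:1](=[O:7])[OH:9]`. The step drawn here, read from left to right, is a five-centre loss of nitrous acid from a nitroalkane. Within the nitro group, N1 is drawn with a formal positive charge, O7 is double-bonded to N1, and O9 is singly bonded to N1 and drawn with a formal negative charge. One bond forms and two break. C2-N1 breaks, and the nitro group leaves the ring. H4-C4 breaks and H4-O9 forms: H4 passes from C4 to O9. C4-C2 rises to a double bond. One product is a cyclohexene with C2 and C4 as its alkene carbons, the acetoxymethyl group on C2 and one hydrogen on C4. In the other product, N1 and O9 carry no formal charge, O7 is double-bonded to N1, and O9 is singly bonded to both N1 and the former H4. A solvent model enters by single points alone, on the geometries optimised in the gas phase; as its zero a barrier has the reactant at its lowest located minimum; the barriers told here are electronic energies, all at B3LYP-D3(BJ)/def2-SVP. This step has a barrier of 44.7 kcal/mol in a conductor-like polarizable continuum model of acetonitrile and one of 45.0 kcal/mol in the SMD (solvation model based on density) continuum model of acetonitrile; that makes a shift of +0.3 kcal/mol. In the class as counted, 74 steps, a median shift of +0.4 kcal/mol is found, and a span of +0.1 kcal/mol to +0.7 kcal/mol for eight of ten; this step, itself counted, lies within that span. With a further step of the class in view, to get the barrier in the SMD model of acetonitrile, add 0.4 kcal/mol to the one in the conductor-like model of acetonitrile; the margin on that is 0.3 kcal/mol, the span's greatest distance from the median; the margin is as wide as the shift scatters in the class and says nothing of a model's accuracy; the margin of this class is larger than half of its median shift (0.3 kcal/mol against 0.4 kcal/mol): in eight of ten counted steps the barrier shifts the same way, by +0.1 kcal/mol at one end and +0.7 kcal/mol at the other. On the present step 44.7 kcal/mol plus 0.4 kcal/mol comes out at 45.1 kcal/mol; the calculation in the SMD model of acetonitrile gives 45.0 kcal/mol; the gap, 0.1 kcal/mol, lies inside the margin; had nothing been added, 0.3 kcal/mol would lie between the two.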